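`Cl[C:4]#[N+:2][N-:3]c1ccccc1.CS(=O)(=O)[C:6]#[N:7]`

The ring where the bonds change has five atoms: C4, N2 and N3 come from one molecule, C6 and N7 from the other, as the labels mark them in `Cl[C:4]#[N+:2][N-:3]c1ccccc1.CS(=O)(=O)[C:6]#[N:7]>>CS(=O)(=O)[c:6]1[n:3](-c2ccccc2)[n:2][c:4](Cl)[n:7]1`. The step drawn here, read from left to right, is a 1,3-dipolar cycloaddition of a nitrile imine to a cyano group.

One reactant, `Cl[C:4]#[N+:2][N-:3]c1ccccc1`, carries the three-atom chain. In the drawing, C4 is triple-bonded to N2, N2 bears a formal plus charge, and N3 bears a formal minus charge. The other reactant, `CS(=O)(=O)[C:6]#[N:7]`, is methanesulfonyl cyanide, and its cyano group is the triple bond N7-C6. The product, `CS(=O)(=O)c1nc(Cl)nn1-c1ccccc1`, is a single neutral molecule built on a triazole ring with three nitrogens and two carbons, and the formal charges of the chain are gone from its drawing.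

Two bonds are new on the product side: C4-N7 forms between the chlorine-bearing end of the chain and the cyano nitrogen, and N3-C6 forms between the other end of the chain and the cyano carbon. Gone from the product side are the two triple bonds: in a Kekulé drawing of the ring, C4-N2 and N7-C6 each stand as double bonds. No atom leaves, and every atom of both reactants is present in the product.

At the reacting atoms, chlorine sits on C4, the phenyl ring on N3 and the methylsulfonyl group on C6, through its sulfur. N2 and N7 carry no substituent.

For both reaction energies the reactant side's energy is taken off the product side's: a difference between the separate, relaxed molecules of the two sides; throughout this class two molecules become one; the geometries, the harmonic frequencies and the energies all come from one level, B3LYP-D3(BJ)/def2-SVP in the gas phase. This step has an electronic reaction energy of -95.4 kcal/mol; with zero-point energy it stands at -90.4 kcal/mol: a correction of +5.0 kcal/mol. Every vibration keeps some energy even at absolute zero, its zero-point energy; two molecules end as one, so free motion has turned into further vibrations, and the product side holds more zero-point energy. Taking every class together, over 22,029 computed steps in which two molecules become one, none larger than 28 non-hydrogen atoms, around a median of +4.5 kcal/mol, four in five of the corrections lie from +3.4 kcal/mol to +5.6 kcal/mol; for a step whose class is not counted, that gives: electronic reaction energy plus 4.5 kcal/mol, margin 1.1 kcal/mol. That count is mostly of cycloadditions, though, and a whole class of any kind can lie outside its margin. The 63 steps counted for this class have their median correction at +5.4 kcal/mol, and four in five of the corrections lie between +5.0 kcal/mol and +6.5 kcal/mol; this step lies at the lower end of that range. On a further step of the class the estimate of the reaction energy with zero-point energy is its electronic reaction energy plus 5.4 kcal/mol, give or take 1.1 kcal/mol (how far that range reaches from its median); such a margin covers the correction alone and says nothing of how accurate either reaction energy is. Here the rule by the count of molecules yields -90.9 kcal/mol and the calculation -90.4 kcal/mol: a gap of 0.5 kcal/mol, inside that rule's margin of 1.1 kcal/mol. The class's rule on this step: -95.4 kcal/mol plus 5.4 kcal/mol gives -90.0 kcal/mol, 0.4 kcal/mol from the computed -90.4 kcal/mol, inside the class's margin of 1.1 kcal/mol; here the class's rule comes nearer.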